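Which groups sit on or next to the reacting atoms in `CO[C:8]([CH:2]=[CH2:7])=[CH2:5].O=C/[CH:6]=[CH:3]/Cl>>CO[C:8]1=[CH:2][CH2:7][C@@H:6](C=O)[C@H:3](Cl)[CH2:5]1`? The step drawn here, read from left to right, is a Diels-Alder reaction.

On the diene `CO[C:8]([CH:2]=[CH2:7])=[CH2:5]`, C8 carries a methoxy group through its oxygen and bears no hydrogen. C8 is double-bonded to the methylene end C5 and single-bonded to C2, a carbon with one hydrogen. C2 is double-bonded to the other methylene end, C7. The four carbons C5, C8, C2 and C7 make an unbranched chain, and the methoxy group stands on an inner atom of it.

What does the partner bring? In `O=C/[CH:6]=[CH:3]/Cl`, C6 and C3 are joined by a double bond, and each bears one hydrogen. C6 carries a formyl group and C3 carries chlorine. As drawn, the formyl group and the chlorine stand trans across C6-C3.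

Which atoms are joined? The ends of the diene chain are C5 and C7, and the ends of the partner's double bond are C3 and C6. Two bonds form: C7-C6 joins a methylene end to the carbon with the formyl group, and C5-C3 joins the other methylene end to the carbon with the chlorine.

What becomes of the double bonds? C7-C2 drops to a single bond, C8-C5 drops to a single bond, and C6-C3 drops to a single bond. C2-C8 rises to a double bond.

What is new in the product `CO[C:8]1=[CH:2][CH2:7][C@@H:6](C=O)[C@H:3](Cl)[CH2:5]1`? It holds a ring of six carbons with one double bond, C2-C8, and the methoxy group stays on C8. C6 now bears the formyl group and one hydrogen, C3 the chlorine and one hydrogen, and each is drawn with a defined configuration.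

Gas phase, electronic energies, barriers from the separated molecules; the geometries come from B3LYP-D3(BJ)/def2-SVP. From B3LYP-D3(BJ)/def2-SVP to B3LYP-D3(BJ)/def2-TZVP this step's barrier goes from 7.2 kcal/mol to 12.1 kcal/mol: by +4.9 kcal/mol. For that change the class's median is +4.1 kcal/mol over 3,831 steps computed alike; eight of ten lie between +3.3 kcal/mol and +5.1 kcal/mol; this step lies inside that span. What to allow for on a next step of this class computed alike: 1.0 kcal/mol around the barrier at B3LYP-D3(BJ)/def2-SVP with the class's median added, as in eight of ten or more of these steps. On this step itself 7.2 kcal/mol with the median added gives 11.3 kcal/mol, 0.8 kcal/mol from the 12.1 kcal/mol at B3LYP-D3(BJ)/def2-TZVP: within that allowance.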